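`COCC[N+:7]([B-:3](F)(F)[CH2:4][CH:8]=[CH2:6])=[CH2:2]`

Have to make C6-C2 and break C4-B3 in `COCC[N+:7]([B-:3](F)(F)[CH2:4][CH:8]=[CH2:6])=[CH2:2]>>COCC[N:7]([B:3](F)F)[CH2:2][CH2:6][CH:8]=[CH2:4]`.

The step drawn here, read from left to right, is a transfer of the allyl group from boron to the imine carbon within the adduct of an allylborane with an imine, over a ring of six, giving an aminoborane.

In the reactant, `[CH2:6]=[CH:8][CH2:4][B-:3](F)(F)[N+:7](=[CH2:2])CCOC`, N7 carries the formal plus charge and B3 the formal minus. N7 has three partners: C2 through a double bond, B3, and a methoxyethyl chain. C2 is a methylene end with two hydrogens. B3 has four partners: N7, two fluorines and C4. The allyl group runs C4, C8, C6, with C4 as its methylene carbon on boron and C6 as the methylene end of its double bond. On the way to the product, C6-C8 drops to a single bond, C8-C4 rises to a double bond, and N7-C2 drops to a single bond. At the saddle point, the ring of reacting atoms C2, N7, B3, C4, C8 and C6 is a chair. The product, `[CH2:4]=[CH:8][CH2:6][CH2:2][N:7](CCOC)[B:3](F)F`, has no formal charges. Its B3 has three partners: N7 and the two fluorines. The chain on N7 now reads C2, C6, C8, C4, with a terminal double bond at C4.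

Every barrier is taken from the reactant at its lowest located minimum; the level is B3LYP-D3(BJ)/def2-SVP throughout, and the kind of energy is electronic; a solvent model enters by single points alone, on the geometries optimised in the gas phase. For this step a barrier of 5.9 kcal/mol in the gas phase stands beside one of 7.6 kcal/mol in a conductor-like polarizable continuum model of acetonitrile; that makes a shift of +1.7 kcal/mol. With 81 steps of this class counted, a median shift of +2.1 kcal/mol is found, and a span of +0.9 kcal/mol to +3.2 kcal/mol for eight of ten; this step, itself counted, lies within that span. Should a further step of the class come up, add 2.1 kcal/mol to the value in the gas phase, and the result estimates that step's barrier in the conductor-like model of acetonitrile; the margin on that is 1.2 kcal/mol (so far does the span reach from its median); the margin takes up the spread of the shift: how near a continuum model comes to a real solvent is another matter; with 1.2 kcal/mol of margin on 2.1 kcal/mol, eight cases of ten share the sign of the shift, while its size runs from +0.9 kcal/mol to +3.2 kcal/mol. Carried out on this step, the rule gives 5.9 kcal/mol plus 2.1 kcal/mol, that is 8.0 kcal/mol; the calculation in the conductor-like model of acetonitrile gives 7.6 kcal/mol, a distance of 0.4 kcal/mol, inside the margin; had nothing been added, 1.7 kcal/mol would lie between the two.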